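Bonds to make and break, by label, read off the drawing: `CO[C:8](=[O:1])[CH-:6][N+:7]#[C:5]c1ccncc1>>CO[c:8]1[o:1][c:5](-c2ccncc2)[n:7][cH:6]1`. As drawn, from left to right, this step is a ring closure of a C-acyl nitrile ylide to an oxazole. C5-O1 is the one bond that forms, and none breaks. Start with the reactant's chain. C5 carries a pyridine ring, attached at the position para to the pyridine nitrogen, and is triple-bonded to N7. N7 bears the formal positive charge and is bonded on its other side to C6. C6 bears the formal negative charge and one hydrogen, and links N7 to C8. C8 is the carbonyl carbon of a methyl ester, double-bonded to O1 and holding a methoxy group. Joining O1 to C5 closes a five-membered ring of O1, C5, N7, C6 and C8, with both formal charges gone. In that ring, as drawn, C8-O1 drops to a single bond, C5-N7 drops to a double bond, and C6-C8 rises to a double bond. Barriers from the reactant at its lowest located minimum, in electronic energy, in the gas phase, on geometries optimised at B3LYP-D3(BJ)/def2-SVP. This step's barrier is 7.3 kcal/mol at M06-2X/def2-TZVP and 5.4 kcal/mol at ωB97M-V/def2-TZVP: it moves by -1.9 kcal/mol. In its class 53 steps are computed alike, median move -1.9 kcal/mol; the middle eight tenths reach from -3.2 kcal/mol to -1.3 kcal/mol: this step lies inside that span. Take the barrier at M06-2X/def2-TZVP of a next step computed alike and add the median of its class; the barrier at ωB97M-V/def2-TZVP should lie within 1.3 kcal/mol of that: in the class itself that held for eight of ten or more of the steps. Left as it stands, this step's 7.3 kcal/mol at M06-2X/def2-TZVP lies 1.9 kcal/mol from its barrier at ωB97M-V/def2-TZVP; adding the median gives 5.4 kcal/mol and leaves 0.0 kcal/mol: within the allowance. None of the 53 steps counted is this step.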